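`[CH:5]#[N+:9][NH-:6].Fc1cc(F)cc([C:1]#[CH:7])c1>>Fc1cc(F)cc(-[c:1]2[cH:5][n:9][nH:6][cH:7]2)c1`

`[CH:5]#[N+:9][NH-:6].Fc1c(F)c(F)c([C:1]#[CH:7])c(F)c1F>>Fc1c(F)c(F)c(-[c:1]2[cH:5][n:9][nH:6][cH:7]2)c(F)c1F`

Read from left to right, both reactions drawn here are of one class: each is a 1,3-dipolar cycloaddition of a nitrile imine to an alkyne.

Same in both reactions: the nitrile imine `[CH:5]#[N+:9][NH-:6]`, a three-atom chain running C5, N9, N6. C5 carries one hydrogen and is drawn triple-bonded to N9. N9 carries the formal plus charge; N6 carries one hydrogen and the formal minus charge. The other partner in each case is a terminal alkyne, with C1 and C7 joined by the triple bond. C7 carries a hydrogen, and C1 carries an aryl ring.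

Bond changes, identical for both: C5-C1 forms and N6-C7 forms. Nothing is drawn as breaking. C5-N9 and C1-C7 are triple bonds in the reactants and ring bonds in the products.

The one changed group is the aryl ring on C1. In the 3,5-difluorophenyl member, fluorine stands on the two ring positions meta to the bond to C1, and the other three positions carry hydrogen. In the pentafluorophenyl member, all five positions carry fluorine. Note for later: the group sits directly on C1, an atom that takes on a new bond, and C7 is its neighbour.

Products: each is a pyrazole, a five-membered ring running C1, C5, N9, N6, C7. Hydrogens stand on C5, N6 and C7, N9 has none, and C1 holds the aryl ring of its member.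

Two barriers that lie 1.0 kcal/mol or less apart count as too close to call; electronic energy and the gas phase apply to every barrier here; one set of geometries, from B3LYP-D3(BJ)/def2-SVP, serves both levels; both members' barriers are counted from the separated molecules.

For the 3,5-difluorophenyl member the barrier at B3LYP-D3(BJ)/def2-SVP is 6.5 kcal/mol, for the pentafluorophenyl member it is 5.2 kcal/mol: the pentafluorophenyl member has the lower barrier, by 1.3 kcal/mol.

At ωB97M-V/def2-TZVP the barrier is 9.0 kcal/mol for the 3,5-difluorophenyl member and 8.0 kcal/mol for the pentafluorophenyl member; the gap, 1.0 kcal/mol, is too close to call.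

The change from B3LYP-D3(BJ)/def2-SVP to ωB97M-V/def2-TZVP moves the 3,5-difluorophenyl member's barrier by +2.5 kcal/mol and the pentafluorophenyl member's by +2.8 kcal/mol; with its sign, as the pentafluorophenyl member's barrier less the 3,5-difluorophenyl member's, the gap reads -1.3 kcal/mol and then -1.0 kcal/mol: a move of 0.3 kcal/mol.

For the 107 pairs counted in this class, which 111 reactions make up, the sizes of the moves have these medians: 3.3 kcal/mol for a barrier, 0.2 kcal/mol for a gap; for eight of ten gaps the move is 0.5 kcal/mol or less; of the 50 pairs with a called gap at B3LYP-D3(BJ)/def2-SVP the order is the same at ωB97M-V/def2-TZVP for 43, the other way round for none and too close to call for 7; the class's count takes in this pair too.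

As for a further pair of this class, the gap at ωB97M-V/def2-TZVP is estimated as the gap at B3LYP-D3(BJ)/def2-SVP, plus or minus 0.5 kcal/mol in eight cases of ten; a barrier by itself moves by 3.3 kcal/mol in the median, at least twice as far as a gap (0.2 kcal/mol); these numbers leave aside how near either level comes to the truth.

The gap of this pair moves by 0.3 kcal/mol, which lies within the 0.5 kcal/mol that covers eight cases of ten; the pair's order, called at B3LYP-D3(BJ)/def2-SVP, comes too close to call at ωB97M-V/def2-TZVP.

How often such an estimate holds was counted on some computed cases of the class; for further cases it may hold less often.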